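At the reactant end of the path the two partners share no bond: the pyrone `O=c1o[cH:3][c:8](C(F)(F)F)[cH:9][cH:4]1` and the alkyne `FC(F)[C:6]#[CH:7]`. The pyrone ring has six atoms. Read around from the ring oxygen, it runs through C3, C8, C9 and C4 to the carbonyl carbon, and the trifluoromethyl group stands on C8. C3 is bonded to the ring oxygen and C4 to the carbonyl carbon, and each of them carries one hydrogen. In the alkyne, C6 carries the difluoromethyl group and C7 carries one hydrogen. The whole step as drawn is `O=c1o[cH:3][c:8](C(F)(F)F)[cH:9][cH:4]1.FC(F)[C:6]#[CH:7]>>O=C1O[C@H:3]2[C:8](C(F)(F)F)=[CH:9][C@@H:4]1[CH:7]=[C:6]2C(F)F`. The step drawn here, read from left to right, is a Diels-Alder reaction of a 2-pyrone with an alkyne.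

Setting the two sides against each other, C4-C7 forms and C3-C6 forms in the same step, and no bond breaks. This pairing places C6, with its difluoromethyl group, on C3, and C7 on C4. The ring oxygen and the carbonyl carbon stay in the molecule and bridge C3 and C4. In the drawn product C9-C8 rises to a double bond, C4-C9 and C8-C3 drop to single bonds, and the triple bond C7-C6 becomes a double bond. C3 and C4 each carry four single bonds there, and the drawing marks both as stereocentres. What the structures leave open is the place and the height of the transition state.

For what is to come, barriers are counted from the complex of the two partners; unless something else is named they are given in electronic energy, in the gas phase, at B3LYP-D3(BJ)/def2-SVP. By bond order is meant the Wiberg bond order in the IAO basis. The path has a single stage. The atoms to watch are C4 and C7 on one side of the ring and C3 and C6 on the other. At 26% of the stretch of the path in which the bonds change the electronic energy at B3LYP-D3(BJ)/def2-SVP in the gas phase is 21.6 kcal/mol above the complex of the two partners, with C4-C7 at 2.42 Å (bond order 0.16), C3-C6 at 2.37 Å (0.16).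

Where does the transition state lie? The transition state lies at 41% of the stretch of the path in which the bonds change. How high is the barrier to closing C4-C7 and C3-C6? The saddle point comes with a barrier of 24.3 kcal/mol in electronic energy above the complex of the two partners at B3LYP-D3(BJ)/def2-SVP in the gas phase. Beside it stands a barrier of 26.6 kcal/mol in electronic energy above the complex of the two partners at ωB97M-V/def2-TZVP//B3LYP-D3(BJ)/def2-SVP in the gas phase. By the bond orders of C4-C7 and C3-C6, how far has the transition state come? The two forming bonds have made 33% of their change in bond order at the transition state, on average: by that measure (under 40% early, over 60% late) it is early; where it lies on the way, in per cent of the stretch, is another measure.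

C4-C7 and C3-C6 are again the bonds to read. At 100% of the stretch of the path in which the bonds change the electronic energy at B3LYP-D3(BJ)/def2-SVP in the gas phase is 20.3 kcal/mol below the complex of the two partners, with C4-C7 at 1.64 Å (bond order 0.93), C3-C6 at 1.58 Å (0.93). The point at 100% of that stretch is not the path's end: its energy stands 14.3 kcal/mol above the minimum at the product end of the path. The step has a reaction energy of -34.6 kcal/mol in electronic energy between the minima at the two ends of the path at B3LYP-D3(BJ)/def2-SVP in the gas phase.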